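Student: What happens in this step, and how high is its barrier?

Tutor: Start with the groups in the drawing, `COC(=O)C[C@@:4]1([Cl:5])[N:7]=[N:9]1>>COC(=O)C[C:4][Cl:5].[N:7]#[N:9]`. The reacting carbon C4 carries the chlorine Cl5 and a methylene group, and that methylene group leads on to the carbonyl carbon of a methyl ester. As drawn, from left to right, this step is a loss of dinitrogen from a diazirine to a carbene. In the reactant `COC(=O)C[C:4]1([Cl:5])[N:7]=[N:9]1`, C4 is the one carbon of a three-membered ring, closed by N7 and N9, which are joined to each other by a double bond. The step breaks two bonds, C4-N7 and C4-N9, and the ring is gone. The new molecule `[N:7]#[N:9]` holds N7 and N9 in a triple bond, and in `COC(=O)C[C:4][Cl:5]` C4 is a carbene carbon bearing Cl5 and the methylene group.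

Electronic energies in the gas phase, barriers from the reactant at its lowest located minimum; both levels on geometries from B3LYP-D3(BJ)/def2-SVP. From B3LYP/def2-SVP to B3LYP-D3(BJ)/def2-SVP this step's barrier goes from 35.6 kcal/mol to 35.0 kcal/mol: by -0.6 kcal/mol. Its class, 57 steps computed alike, has a median of -0.2 kcal/mol for that change, with eight of ten from -0.9 kcal/mol to +0.7 kcal/mol: this step lies inside that span. The class's median move is small, -0.2 kcal/mol, so it is the allowance that counts; what carries over to a next step computed alike is the barrier at B3LYP/def2-SVP plus the class's median, with an allowance of 0.9 kcal/mol, as an estimate of the barrier at B3LYP-D3(BJ)/def2-SVP: eight of ten or more of the counted steps lay inside. This step's own two misses: 0.6 kcal/mol with nothing added, 0.4 kcal/mol with the median added (35.4 kcal/mol against 35.0 kcal/mol); the second is within the allowance. This step is one of the 57 steps counted.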